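`Cl[C:5]([CH:6]=[CH2:7])=[CH2:9].COC(=O)[C:8](F)=[CH2:4]`

What does exchanging the fluoro group on C8 of the alkene partner for a methylthio group do to the barrier of this ring-forming reaction with a chlorinated diene?

Both reactions start from the diene `[CH2:7]=[CH:6][C:5](=[CH2:9])Cl`, where the chlorine sits on C5, next to the methylene end C9, and the other end of the diene is C7. The alkene partner is `[CH2:4]=[C:8](F)C(=O)OC` in the fluoro member and `[CH2:4]=[C:8](SC)C(=O)OC` in the methylthio member: C8 bears the ester group and the varied group, and C4 is a bare methylene end. The methylthio reaction is drawn as `Cl[C:5]([CH:6]=[CH2:7])=[CH2:9].COC(=O)[C:8](SC)=[CH2:4]>>COC(=O)[C@@:8]1(SC)[CH2:9][C:5](Cl)=[CH:6][CH2:7][CH2:4]1`. C7-C4 and C9-C8 form, and a six-membered ring closes. C6-C5 rises to a double bond. C7-C6, C5-C9 and C4-C8 each drop to a single bond. The varied group stands on C8, an atom that gains a new bond.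

The forecaster reasoned that C8 would take on partial odd-electron and negative character and that the group on it would have to absorb this. Fluorine was expected to repel that density with its lone pairs and to raise the accepting orbital of the alkene. The methylthio group was expected to lower that orbital and to stabilise radical-like character at C8. The forecaster thought that dispersion between sulfur and the diene would offset any repulsion near the chlorine. The forecaster concluded that the methylthio member would have the lower barrier and guessed a size for the gap.

Unless something else is named, an energy here is an electronic energy at ωB97M-V/def2-TZVP on geometries from B3LYP-D3(BJ)/def2-SVP in the gas phase, and a barrier is counted from the separated molecules. The blind forecast that the methylthio member would have the lower barrier holds: the barrier in electronic energy above the separated molecules at ωB97M-V/def2-TZVP//B3LYP-D3(BJ)/def2-SVP in the gas phase for the fluoro member, 19.4 kcal/mol, is higher than that for the methylthio member, 15.4 kcal/mol. As for the size of the gap, the blind forecast of 1.5 kcal/mol for the gap by which the methylthio member would lie below the other, both barriers taken in electronic energy above the separated molecules at ωB97M-V/def2-TZVP//B3LYP-D3(BJ)/def2-SVP in the gas phase, came out 2.5 kcal/mol too small. In the calculation, the barrier in electronic energy above the separated molecules at ωB97M-V/def2-TZVP//B3LYP-D3(BJ)/def2-SVP in the gas phase of the methylthio member lies 4.0 kcal/mol below that of the fluoro member. A second pair of barriers comes with the geometries themselves: the barrier in electronic energy above the separated molecules at B3LYP-D3(BJ)/def2-SVP in the gas phase for the methylthio member, 6.5 kcal/mol, is lower than that for the fluoro member, 13.0 kcal/mol.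

Now the transition state of each member, bond by bond. The bond that closes on C8, the atom with the varied group, is C9-C8. Bond orders are Wiberg bond orders in the IAO basis, at B3LYP-D3(BJ)/def2-SVP. The share of its change in bond order that C9-C8 has made at the transition state of the methylthio member, 12%, is smaller than that at the transition state of the fluoro member, 26%. For the bond at the methylene end C4, the share of its change in bond order that C7-C4 has made at the transition state of the methylthio member, 50%, is larger than that at the transition state of the fluoro member, 42%. Inside the methylthio member, C7-C4 is further along than C9-C8 at the transition state of the methylthio member. The two forming bonds can also be read as a pair: the mean share of their change in bond order that the two forming bonds have made at the transition state of the fluoro member, 34%, and that at the transition state of the methylthio member, 31%, are about the same. On how evenly they change, the synchronicity at the transition state of the fluoro member, 0.77, is larger than that at the transition state of the methylthio member, 0.38. As to the position on the path, the transition state is early in both members. The products give one further comparison: the reaction energy in electronic energy between the separate, relaxed molecules of the two sides at ωB97M-V/def2-TZVP//B3LYP-D3(BJ)/def2-SVP in the gas phase for the fluoro member, -50.3 kcal/mol, and that for the methylthio member, -49.6 kcal/mol, are about the same.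

Does the share of its change in bond order that C9-C8 has made go along with the barrier here?

In this pair the lower barrier in electronic energy above the separated molecules at ωB97M-V/def2-TZVP//B3LYP-D3(BJ)/def2-SVP in the gas phase goes with the smaller share of its change in bond order that C9-C8 has made at the transition state.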